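Which bonds have to be made and broken in `C1CC1[C@@H:4]1[CH:1]=[CH:5][CH2:7][N:8]=[N:6]1>>C1CC1/[CH:4]=[CH:1]/[CH:5]=[CH2:7].[N:6]#[N:8]`? The step drawn here, read from left to right, is a retro-Diels-Alder loss of dinitrogen from a 3,6-dihydropyridazine to a diene. No bond forms here: C4-N6 and C7-N8 break. What is the reactant? It is a six-membered ring of C4, C1, C5, C7, N8 and N6, with one double bond between C1 and C5 and another between N8 and N6. C4 is a stereocentre and carries one hydrogen and a cyclopropyl group; C7 is a methylene carbon bonded to N8. What do you get from it? You get two molecules. N6 and N8 leave as dinitrogen, with N8-N6 a triple bond. C4, C1, C5 and C7 make up the open chain of the diene: C4-C1 rises to a double bond, C5-C7 rises to a double bond, and C1-C5 drops to a single bond. Where is the cyclopropyl group now? It is on C4, and the drawing puts it trans to C5 across C4-C1. Nothing was optimised in a solvent model: the gas-phase geometries are kept, and the energy in such a model is computed on them as they are; as its zero a barrier has the reactant at its lowest located minimum; every barrier here is an electronic energy at B3LYP-D3(BJ)/def2-SVP. This step's barrier is 7.7 kcal/mol in the gas phase and 8.6 kcal/mol in a conductor-like polarizable continuum model of toluene: a change of +0.9 kcal/mol. Taking the 345 counted steps of the class together, a median shift of +1.0 kcal/mol is found, and a span of +0.5 kcal/mol to +1.2 kcal/mol for eight of ten; this step, itself counted, lies within that span. Turning to a further step of this class, the barrier in the conductor-like model of toluene is estimated as the one in the gas phase plus 1.0 kcal/mol; the margin on that is 0.5 kcal/mol (so far does the span reach from its median); that margin is on the change of medium alone. Taking this step as the case, 7.7 kcal/mol plus 1.0 kcal/mol is 8.7 kcal/mol; computed in the conductor-like model of toluene, the barrier is 8.6 kcal/mol, so that 0.1 kcal/mol lies between the two, inside the margin; the barrier in the gas phase, left as it is, lies 0.9 kcal/mol from the value computed in the conductor-like model of toluene.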